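In `[C@@H]1(N/C(=N\O)c2nonc2NC(c2ccc(-[c:5]3[n:4][n:3][c:8]([n:7][n:2]3)C)cc2)=O)c2ccccc2CC1.C1C[CH:6]=[CH:1]1>>c12c(CC[C@@H]2N/C(c2c(NC(c3ccc(cc3)[C@@:5]34[N:4]=[N:3][C@:8]([N:7]=[N:2]3)(C)[C@H:1]3[C@@H:6]4CC3)=O)non2)=N\O)cccc1` the bonds to make are C5-C6 and C8-C1. C6-C1 becomes a single bond, N3-N4 and N2-N7 rise to a double bond, and C8-N3, C8-N7, N4-C5 and C5-N2 drop to a single bond. In kind, the step is a cycloaddition of an alkene to a tetrazine, as far as the bicycle that still holds nitrogen.

Now the groups on the reacting atoms. C8 bears a methyl group, and C5 bears a benzene ring that carries the amide side chain. C6 and C1 each bear one hydrogen, and both belong to the four-membered ring of the cyclobutene. A few practical questions are open. Which of the new contacts is the tighter one at the saddle point? Which molecule hands charge to which? How high does the barrier lie, and where does the step finish? The origin of both energies and geometries is a neural network potential named OrbMol v2. The potential was built to copy ωB97M-V with def2-TZVPD. Geometries and energies both carry a correction from a small network taught on like steps at the potential's target DFT level.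

Take the geometry. Of the two new contacts, C8-C1 in the transition state, 2.12 Å, is shorter than C5-C6, 2.18 Å. For scale, the product has a C5-C6 separation of 1.55 Å in the path's last minimum and a C8-C1 distance of 1.54 Å in the path's last minimum.

Bond orders come next: GFN2-xTB supplied both the charges and the Wiberg bond orders. The new bonds stand at a C5-C6 bond order of 0.28 at the transition state and a C8-C1 bond order of 0.31. The alkene carbons show a C6-C1 bond order of 1.52. Around the methyl-bearing carbon, the ring has a C8-N3 bond order of 1.23 and a C8-N7 bond order of 1.22. Around the aryl-bearing carbon, it has an N4-C5 bond order of 1.24 and a C5-N2 bond order of 1.22. The nitrogen pairs show an N3-N4 bond order of 1.53 and an N2-N7 bond order of 1.55.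

On the question of charge, the cyclobutene has given up electron density at the saddle point, and the substrate has taken up electron density at the transition state.

Now the cost of the step. For the energies here, energies are gas-phase electronic energy, measured from the isolated molecules. Bringing the two molecules together to the saddle point takes a barrier that comes to 9.1 kcal/mol. The step comes out with an energy of reaction of -29.5 kcal/mol between the separate, relaxed molecules of both sides. The path was followed from a single initial conformer.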